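I read the step as drawn: `C[C@:1]1([CH:6]=O)[CH:3]=[CH:7][CH:8]=[C:9]1C(=O)C(F)(F)F>>C[C:1]1=[CH:3][CH:7]=[CH:8][C@@:9]1(C(=O)C(F)(F)F)[CH:6]=O`. C1 carries a methyl group and the aldehyde group, whose carbon is C6. C9, its ring neighbour, carries a carbonyl group that ends in a trifluoromethyl group. The ring has five atoms, all carbon. C6 starts on C1 and ends on C9. So C6-C9 forms and C6-C1 breaks. The ring bonds change too: C1-C3 rises to a double bond, C8-C7 rises to a double bond, C7-C3 drops to a single bond, and C9-C8 drops to a single bond. The methyl group stays on C1. In the product, C9 bears both carbonyl groups.

The step drawn here, read from left to right, is a [1,5]-sigmatropic shift of an acyl group around a cyclopentadiene ring.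

Now I have one saddle point and several open questions. How high is the barrier? What happens to the number when I change the kind of energy? What happens when I keep the geometries and change the level? I take them in that order, and I fix my convention now. Barriers are counted from the reactant at its lowest located minimum; unless something else is named they are given in electronic energy, in the gas phase, at ωB97M-V/def2-TZVP//B3LYP-D3(BJ)/def2-SVP.

I start with the bare electronic energy. For this step the calculation finds a 16.5 kcal/mol barrier in electronic energy above the reactant at its lowest located minimum at ωB97M-V/def2-TZVP//B3LYP-D3(BJ)/def2-SVP in the gas phase.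

Next I bring in the zero-point energy. That gives a 15.5 kcal/mol barrier in electronic energy with zero-point energy above the reactant at its lowest located minimum at ωB97M-V/def2-TZVP//B3LYP-D3(BJ)/def2-SVP in the gas phase.

The enthalpy of activation is the difference in enthalpy between the saddle point and the reactant, with vibrational and thermal contributions counted at both ends. Here I write down a 15.2 kcal/mol barrier in enthalpy above the reactant at its lowest located minimum at ωB97M-V/def2-TZVP//B3LYP-D3(BJ)/def2-SVP in the gas phase.

Then free energy, with every mode treated as harmonic. I note a 16.3 kcal/mol barrier in free energy (harmonic, 1 atm) above the reactant at its lowest located minimum at ωB97M-V/def2-TZVP//B3LYP-D3(BJ)/def2-SVP in the gas phase.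

What about the treatment of the low modes? Switching it brings me to a 16.0 kcal/mol barrier in free energy (low modes after Grimme, 1 atm) above the reactant at its lowest located minimum at ωB97M-V/def2-TZVP//B3LYP-D3(BJ)/def2-SVP in the gas phase.

One setting remains, the standard state. I go back to the harmonic modes and change it, which brings a 16.3 kcal/mol barrier in free energy (harmonic, 1 M) above the reactant at its lowest located minimum at ωB97M-V/def2-TZVP//B3LYP-D3(BJ)/def2-SVP in the gas phase. With the Grimme treatment of low modes, I note a 16.0 kcal/mol barrier in free energy (low modes after Grimme, 1 M) above the reactant at its lowest located minimum at ωB97M-V/def2-TZVP//B3LYP-D3(BJ)/def2-SVP in the gas phase.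

That settles the kinds of energy on my list. Now I hold the geometries still and change only the level. The barrier in electronic energy above the reactant at its lowest located minimum in the gas phase, always with the saddle point and the minima on both sides as optimised at B3LYP-D3(BJ)/def2-SVP, comes to 16.3 kcal/mol at B3LYP-D3(BJ)/def2-SVP, 16.7 kcal/mol at B3LYP-D3(BJ)/6-31G(d), 15.4 kcal/mol at M06-2X/6-31G(d), 17.2 kcal/mol at ωB97X-D/def2-TZVP and 16.5 kcal/mol at ωB97M-V/def2-TZVP.

I measure each one against the level that made the geometries. Going from B3LYP-D3(BJ)/def2-SVP to B3LYP-D3(BJ)/6-31G(d)//B3LYP-D3(BJ)/def2-SVP, in electronic energy in the gas phase, moves the barrier, counted from the reactant at its lowest located minimum, by 0.4 kcal/mol, which counts as about the same. Next, going from B3LYP-D3(BJ)/def2-SVP to M06-2X/6-31G(d)//B3LYP-D3(BJ)/def2-SVP, in electronic energy in the gas phase, moves the barrier, counted from the reactant at its lowest located minimum, by 0.9 kcal/mol, which counts as about the same. Then, going from B3LYP-D3(BJ)/def2-SVP to ωB97X-D/def2-TZVP//B3LYP-D3(BJ)/def2-SVP, in electronic energy in the gas phase, moves the barrier, counted from the reactant at its lowest located minimum, by 0.9 kcal/mol, which counts as about the same.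

One question is left: where does the step lead? The step ends with a 5.2 kcal/mol reaction energy in electronic energy between the minima at the two ends of the path at ωB97M-V/def2-TZVP//B3LYP-D3(BJ)/def2-SVP in the gas phase. The geometry's own level gives a 6.3 kcal/mol reaction energy in electronic energy between the minima at the two ends of the path at B3LYP-D3(BJ)/def2-SVP in the gas phase.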